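Here is today's reaction, so look at it closely: `[CH2:2]=[CH:9]C1CO[C@H]2[C@H](C=1C)CC[C@@H](C)C2.[N+:6]([O-:4])#[C:3]c1ccc(F)cc1>>[C@H:9]1(C2CO[C@H]3[C@@H](CC[C@H](C3)C)C=2C)[O:4][N:6]=[C:3]([CH2:2]1)c1ccc(cc1)F`.

What struck the forecaster on seeing these structures? The forecaster reasoned that C2 was open and carried a large frontier orbital coefficient, so C2-C3 should form ahead of C9-O4. The forecaster was given the structures, the changing bonds, the method and what was asked, but no number.

Now you might ask about the other new bond. The forecaster argued that C9 sat beside the tetrasubstituted ring alkene and that the oxygen end of the nitrile oxide would close late. How long should the two bonds be at the saddle point? The forecaster expected a strongly exothermic step and therefore an early transition state, with both forming bonds long.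

And the barrier? The forecaster reasoned that its intrinsic part would come from bending the nitrile oxide and distorting the alkene. The forecaster expected conjugation of the vinyl group with the ring alkene to lower the barrier slightly relative to a simple terminal alkene. The forecaster also reasoned that the barrier would include the loss of the attraction between the aryl ring and the bicyclic substrate in the gas phase.

Now leave the forecast and go back to the drawing.

In kind, the step is a cycloaddition of a nitrile oxide to a terminal alkene.

What can you read off for yourself? In the reactants C2-C9 is a double bond and C3-N6 is a triple bond. In the product C2-C3 and C9-O4 are new bonds, C2-C9 drops to a single bond, and C3-N6 is drawn as a double bond. The product also carries a new five-membered ring.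

So how high is the barrier?

OrbMol v2 (a neural network potential) gave energies and structures. The potential was built to copy ωB97M-V with def2-TZVPD. Energies and geometries both include a correction from a small network taught on like steps at the potential's target DFT level.

Energies are gas-phase electronic energy, counted from the partners' complex.

For this step the calculation finds a barrier of 21.2 kcal/mol. The start is one located arrangement of the partners, in one conformer, which need not be the lowest.

The blind guess of 13.5 kcal/mol for the barrier was 7.7 kcal/mol too low.

And the reaction energy? The step comes with a reaction energy of -39.4 kcal/mol from one end of the path to the other.

Now you can turn to the bonds. GFN2-xTB provided the Wiberg bond orders and the charges.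

Among the bonds that the reactants bring along, you find C2-C9 with a bond order of 1.63 in the transition structure, C3-N6 with a bond order of 2.04 and N6-O4 with a bond order of 1.39. The two new bonds appear with C2-C3 with a bond order of 0.28 and C9-O4 with a bond order of 0.15.

What about their lengths? Take the new ring for scale, with a C2-C3 length of 1.50 Å at the product end and C9-O4 at 1.46 Å in the path's last minimum.

Now look at the carbon-carbon bond in the saddle point structure, which has C2-C3 measuring 2.15 Å at the transition state; the guess of 2.22 Å for C2-C3 was 0.07 Å too long.

For the carbon-oxygen bond, the same structure has C9-O4 measuring 2.38 Å at the transition state, and the forecast of 2.40 Å for C9-O4 proved 0.02 Å too long.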